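Start with the drawing: `C[Si](C)(C)C[C:3]1=[C:9](C(F)(F)F)[CH2:4][N:5]=[N:6][CH2:2]1>>C[Si](C)(C)C[C:3]([C:9](C(F)(F)F)=[CH2:4])=[CH2:2].[N:5]#[N:6]`. The reactant is a six-membered ring that holds two adjacent nitrogens. C3 carries the trimethylsilylmethyl group and C9 carries the trifluoromethyl group, and these two ring carbons share the double bond. Beside them stand two methylene carbons, C2 next to C3 and C4 next to C9. C2 is bonded to N6, C4 is bonded to N5, and N5 is double bonded to N6. What must change? C4-N5 and C2-N6 break. C4-C9 and C3-C2 rise to double bonds, and C9-C3 drops to a single bond. The two nitrogens leave as one small molecule.

The step drawn here, read from left to right, is a retro-Diels-Alder loss of dinitrogen from a 3,6-dihydropyridazine to a diene.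

What should this step cost, and what should it release? The forecaster assumed that the groups on C3 and C9 would change little. The forecaster reasoned that dinitrogen and a conjugated diene would more than repay the lost carbon-nitrogen bonds and the lost carbon-carbon pi bond. It concluded that the step should run strongly downhill. The forecaster argued that the nitrogen-nitrogen triple bond would be partly formed at the transition state, which should keep the barrier under that of an all-carbon analogue.

Before any number, a sceptic asks what the number refers to: unless something else is named, an energy here is an electronic energy at ωB97M-V/def2-TZVP on geometries from B3LYP-D3(BJ)/def2-SVP in the gas phase, and a barrier is counted from the reactant at its lowest located minimum. How high is the climb? For this saddle point the calculation finds a barrier in electronic energy above the reactant at its lowest located minimum at ωB97M-V/def2-TZVP//B3LYP-D3(BJ)/def2-SVP in the gas phase that comes to 15.7 kcal/mol. The blind forecast of 31.0 kcal/mol for the barrier in electronic energy above the reactant at its lowest located minimum at ωB97M-V/def2-TZVP//B3LYP-D3(BJ)/def2-SVP in the gas phase came out 15.3 kcal/mol too high.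

Does that figure depend on the method? On the geometries optimised at B3LYP-D3(BJ)/def2-SVP, the saddle point's and those of the minima on both sides, the barrier in electronic energy above the reactant at its lowest located minimum in the gas phase comes to 13.3 kcal/mol at B3LYP-D3(BJ)/def2-SVP, 15.3 kcal/mol at M06-2X/6-31G(d), 17.4 kcal/mol at PBE0-D3(BJ)/def2-SVP and 15.7 kcal/mol at ωB97M-V/def2-TZVP. What does each change of method do to the geometry's own figure? In electronic energy in the gas phase, the change from B3LYP-D3(BJ)/def2-SVP to M06-2X/6-31G(d)//B3LYP-D3(BJ)/def2-SVP raises the barrier, counted from the reactant at its lowest located minimum, by 2.0 kcal/mol. In electronic energy in the gas phase, the change from B3LYP-D3(BJ)/def2-SVP to PBE0-D3(BJ)/def2-SVP//B3LYP-D3(BJ)/def2-SVP raises the barrier, counted from the reactant at its lowest located minimum, by 4.1 kcal/mol.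

Where does the step lead, and which two ends are being compared? The path ends with a reaction energy in electronic energy between the minima at the two ends of the path at ωB97M-V/def2-TZVP//B3LYP-D3(BJ)/def2-SVP in the gas phase that comes to -34.9 kcal/mol. The same path also carries a reaction energy in electronic energy between the minima at the two ends of the path at B3LYP-D3(BJ)/def2-SVP in the gas phase that comes to -29.8 kcal/mol. The separated products show a reaction energy in electronic energy between the separate, relaxed molecules of the two sides at ωB97M-V/def2-TZVP//B3LYP-D3(BJ)/def2-SVP in the gas phase that comes to -31.6 kcal/mol. The blind forecast of -47.0 kcal/mol for the reaction energy in electronic energy between the separate, relaxed molecules of the two sides at ωB97M-V/def2-TZVP//B3LYP-D3(BJ)/def2-SVP in the gas phase came out 15.4 kcal/mol too low.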